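Draw the two lactones side by side, `COC(=O)c1ccc([C:3]2=[C:9](Cl)[CH2:4][O:8][C:5](=O)[CH2:6]2)cc1` and `CO[C:3]1=[C:9](Cl)[CH2:4][O:8][C:5](=O)[CH2:6]1`. Each has a six-membered ring holding one oxygen, with chlorine on C9 and a double bond from C9 to C3. The one change is the group on C3: 4-(methoxycarbonyl)phenyl in one lactone, methoxy in the other. That group sits directly on a reacting atom. Both lactones lose carbon dioxide: C6-C5 and C4-O8 break, C3-C9 drops to a single bond, and C6-C3, C9-C4 and C5-O8 each rise to a double bond. The aryl member gives `C=C(Cl)C(=C)c1ccc(C(=O)OC)cc1` and the methoxy member gives `C=C(Cl)C(=C)OC`.

The forecaster reasoned that a strong pi-donor on C3 would push electron density toward the departing carbon dioxide. It thought that this push would ease the split, and that the methoxy group would supply it. The forecaster expected the aryl group to stabilise the reactant through conjugation with the ring double bond. It argued that the ester on the aryl ring would leave that group a poor donor. The forecaster expected the methoxy member to have the lower barrier by a clear margin, and it guessed a figure for that gap.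

The level is ωB97M-V/def2-TZVP//B3LYP-D3(BJ)/def2-SVP in the gas phase and the energies are given in electronic energy, unless something else is named; a barrier is counted from the reactant at its lowest located minimum. On the direction of the effect, the blind forecast that the methoxy member would have the lower barrier holds: the barrier in electronic energy above the reactant at its lowest located minimum at ωB97M-V/def2-TZVP//B3LYP-D3(BJ)/def2-SVP in the gas phase for the 4-(methoxycarbonyl)phenyl member, 45.8 kcal/mol, is higher than that for the methoxy member, 35.8 kcal/mol. The blind forecast of 2.0 kcal/mol for the gap by which the methoxy member would lie below the other, both barriers taken in electronic energy above the reactant at its lowest located minimum at ωB97M-V/def2-TZVP//B3LYP-D3(BJ)/def2-SVP in the gas phase, came out 8.0 kcal/mol too small. Member against member, the barrier in electronic energy above the reactant at its lowest located minimum at ωB97M-V/def2-TZVP//B3LYP-D3(BJ)/def2-SVP in the gas phase of the 4-(methoxycarbonyl)phenyl member lies 10.0 kcal/mol above that of the methoxy member.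

Next come the two transition states, read bond by bond. The charges are IAO charges and the bond orders are of Wiberg's kind, in the IAO basis, at B3LYP-D3(BJ)/def2-SVP. C6 is bonded directly to C3, the carbon bearing the varied group, and C6-C5 is the bond to ask about next. In the optimised structures, C6-C5 at the transition state of the methoxy member, 1.68 Å, is shorter than that bond at the transition state of the 4-(methoxycarbonyl)phenyl member, 1.73 Å. C4 is joined to C9, which is joined to C3, and the other breaking bond is C4-O8. Here the structures show C4-O8 at 2.19 Å at the transition state of the methoxy member, with C4-O8 at 2.22 Å at the transition state of the 4-(methoxycarbonyl)phenyl member. Within each structure the two breaking bonds can be set against each other. C4-O8 is further along than C6-C5 at the transition state of the methoxy member, and C4-O8 is further along than C6-C5 at the transition state of the 4-(methoxycarbonyl)phenyl member. For the position along the path, the transition state is central in both members.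

O8 is the atom that stays with C5 in the carbon dioxide. At that atom, the charge on O8 at the transition state of the 4-(methoxycarbonyl)phenyl member, -0.43 e, is more positive than that at the transition state of the methoxy member, -0.46 e. Elsewhere in the reacting ring, the two members are about the same in the charge on C4 and the charge on C5, all at the transition state. At the product side, the reaction energy in electronic energy between the separate, relaxed molecules of the two sides at ωB97M-V/def2-TZVP//B3LYP-D3(BJ)/def2-SVP in the gas phase for the 4-(methoxycarbonyl)phenyl member, 1.3 kcal/mol, is higher than that for the methoxy member, -3.0 kcal/mol. For a second reading of the barriers, the barrier in electronic energy above the reactant at its lowest located minimum at B3LYP-D3(BJ)/def2-SVP in the gas phase for the methoxy member, 32.5 kcal/mol, is lower than that for the 4-(methoxycarbonyl)phenyl member, 39.7 kcal/mol.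

That leaves C6, the carbon next to the varied group. In the transition states, the charge on C6 at the transition state of the methoxy member, -0.35 e, is more negative than that at the transition state of the 4-(methoxycarbonyl)phenyl member, -0.31 e. Does the charge on C6 at the transition state go along with the barrier here? In this pair the lower barrier in electronic energy above the reactant at its lowest located minimum at ωB97M-V/def2-TZVP//B3LYP-D3(BJ)/def2-SVP in the gas phase goes with the more negative charge on C6 at the transition state.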